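Which bonds have to be made and which have to be broken in `COC(=O)[c:8]1c(=O)o[cH:5][cH:2][cH:9]1.C=CC[CH:3]=[CH2:1]>>C=CC[C@@H:3]1[C@@:8]2(C(=O)OC)C(=O)O[C@H:5]([CH:2]=[CH:9]2)[CH2:1]1`? The step drawn here, read from left to right, is a Diels-Alder reaction of a 2-pyrone with an alkene.

Two bonds form, C8-C3 and C5-C1, and each joins one molecule to the other. C8-C9 drops to a single bond, C2-C5 drops to a single bond, and C3-C1 drops to a single bond. C9-C2 rises to a double bond. No pair of bonded atoms loses its connection outright, so nothing is broken in the strict sense: the three double bonds as drawn give way to one new double bond and two new single bonds.

The pyrone ring is made of C8, C9, C2, C5, the ring oxygen and the lactone carbonyl carbon. Its four reacting carbons are C8, C9, C2 and C5, with double bonds drawn at C8-C9 and C2-C5. C8 bears the methyl ester group and is bonded to the lactone carbonyl carbon. C5 bears one hydrogen and is bonded to the ring oxygen. C9 and C2 each bear one hydrogen.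

The alkene is a carbon chain with a terminal double bond at each end, and C3-C1 is the one that reacts. C1 is a methylene end. C3 bears one hydrogen and an allyl group, whose own double bond stands unchanged in the product.

The ester-bearing C8 thus meets the allyl-bearing C3, and C5, next to the ring oxygen, meets the methylene end C1. The product holds a new carbocycle of C8, C3, C1, C5, C2 and C9, spanned between C8 and C5 by the lactone bridge, and C8 is now a quaternary carbon.

Both barriers count from the separated molecules, at B3LYP-D3(BJ)/def2-SVP in the gas phase, with geometries and harmonic frequencies of that level; in this class two molecules meet at the saddle point. The energy that vibrations keep at absolute zero, the zero-point energy, differs between starting point and saddle point: that difference is added. In electronic energy 12.6 kcal/mol, with zero-point energy 14.1 kcal/mol: this reaction's correction comes to +1.5 kcal/mol. In the 34 reactions counted for this class the median correction is +1.5 kcal/mol, four in five from +1.3 kcal/mol to +1.7 kcal/mol. For a further reaction of the class: its electronic barrier plus 1.5 kcal/mol, margin 0.2 kcal/mol: enough in at least four of five counted reactions. Here: 12.6 kcal/mol plus 1.5 kcal/mol makes 14.1 kcal/mol, against 14.1 kcal/mol computed: 0.0 kcal/mol apart, inside the margin.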